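Can you take me through this step, `c1cc(OC[CH:8]=[CH2:3])[c:4]c(C2=C(C(C(c3ccccc3)=CC2=O)=O)OC)c1O>>c1cc(O)c([c:4]2c1OC[C@H:8]2[CH2:3])C1=C(OC)C(C(c2ccccc2)=CC1=O)=O`, and tell me how high the barrier is?

Let us begin with what the drawing shows. C4 is a carbon of the ring with the hydroxyl group, and it is drawn as the radical centre. On one side it has the carbon that carries the allyloxy group. On the other side it has the carbon that carries the ring with two carbonyl groups and the methoxy group. C8 is the inner carbon of the allyl double bond, and C3 is its methylene end. C8-C4 forms, and C3-C8 becomes single. The change drawn is an attack of an aryl radical on an allyl group that closes a five-membered ring.

From the structures the forecaster reasoned that an aryl radical would be among the most reactive carbon radicals. It expected the change of a pi bond into a new sigma bond to be strongly exothermic, and it concluded that the transition state should be early. The forecaster judged that the short tether would cost some energy because the forming ring could not reach the ideal angle of attack. It reasoned that an early transition state should keep the forming bond long, and that the tether should tighten it a little.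

Now the transition state. The saddle point shows C8-C4 measuring 2.38 Å at the saddle. The guess of 2.30 Å for C8-C4 is 0.08 Å shorter than the calculated value. The alkene bond has C3-C8 at 1.32 Å at the start of the path, then a C3-C8 distance of 1.34 Å at the saddle and a C3-C8 distance of 1.48 Å at the product end of the path.

How high is the barrier, then? The measure is gas-phase electronic energy, from the minimum at the start of the path. Coordinates and energies stem from a neural network potential, OrbMol v2. The calculation puts this step at a barrier of 1.1 kcal/mol. The blind guess of 5.0 kcal/mol for the barrier lies 3.9 kcal/mol over the calculated value. Across the whole step comes a reaction energy of -35.1 kcal/mol, from start to end of the path. The path started from one initial conformer. The potential mimics ωB97M-V with def2-TZVPD.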